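Which bonds have to be made and which broken in `[CH:8]#[N+:1][O-:2].C[C:3](C)=[N:5]C(F)(F)F>>C[C:3]1(C)[O:2][N:1]=[CH:8][N:5]1C(F)(F)F`? The step drawn here, read from left to right, is a 1,3-dipolar cycloaddition of a nitrile oxide to an imine. Two bonds have to form, C8-N5 and O2-C3, and no pair of bonded atoms comes apart. Take the nitrile oxide, `[CH:8]#[N+:1][O-:2]`: a chain of three heavy atoms, C8, N1 and O2. C8 carries one hydrogen and is triple-bonded to N1, N1 carries a formal positive charge, and O2, at the other end, carries a formal negative charge. And the imine, `C[C:3](C)=[N:5]C(F)(F)F`? Its C3 bears two methyl groups and is double-bonded to N5, and N5 bears a trifluoromethyl group. What pairs with what? C8 takes N5, and O2 takes C3. As drawn, the triple bond C8-N1 becomes a double bond, and N5-C3 drops to a single bond. What is new in `C[C:3]1(C)[O:2][N:1]=[CH:8][N:5]1C(F)(F)F`? A five-membered ring, closed by the two new bonds, with no formal charge left on N1 or O2. The two barriers told here count from the separated molecules; in this class two molecules meet at the saddle point; all at B3LYP-D3(BJ)/def2-SVP in the gas phase, the geometries and harmonic frequencies too. Vibrations keep half a quantum each even at absolute zero: the zero-point energy; its change on the way to the saddle point goes into the barrier. This step's barrier is 8.8 kcal/mol in electronic energy and 10.2 kcal/mol with zero-point energy: a correction of +1.4 kcal/mol. 72 of this class's steps give a median correction of +0.8 kcal/mol; their middle four fifths span +0.5 kcal/mol to +1.4 kcal/mol; the step told here lies at the upper end of that range. With 0.8 kcal/mol added, the electronic barrier met the barrier with zero-point energy within 0.6 kcal/mol in at least four of five counted steps; the same serves for a further step of the class. Checked on this step itself: 9.6 kcal/mol from the rule, 10.2 kcal/mol from the calculation, a distance of 0.6 kcal/mol, inside the margin.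

How often such an estimate holds was counted on some computed cases of the class; for further cases it may hold less often.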